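`C[S@:9](=[O:3])[S:1][CH2:6]c1ccc(Br)cc1`

In the reaction as drawn, a methyl group and O3 sit on S9, S1 links S9 to C6, and C6 bears a benzene ring with a bromine para to it: `C[S@:9](=[O:3])[S:1][CH2:6]c1ccc(Br)cc1>>C[S:9][OH:3].Brc1ccc([CH:6]=[S:1])cc1`. As drawn, from left to right, this step is a syn elimination of a thiosulfinate over five centres, giving a thiocarbonyl compound and a sulfenic acid.

S9 is a drawn stereocentre, with a double bond to O3 and a single bond to S1. S1 is the neighbouring sulfur, with one single bond to S9 and one to C6. C6 is a methylene carbon attached to the ring, and H6 is one of its two hydrogens. H6 passes from C6 to O3: the H6-C6 bond breaks and the H6-O3 bond forms. The S1-S9 bond breaks, which splits the molecule in two. S9-O3 drops to a single bond, and O3 is the hydroxyl oxygen of the sulfenic acid, where S9 is no longer a stereocentre. C6-S1 rises to a double bond, and in the thiocarbonyl product C6 bears one hydrogen, the bromophenyl ring and S1. At the saddle point, H6, C6, S1, S9 and O3 form a ring of five atoms.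

No structure was relaxed in a solvent model: each such model acts on the gas-phase geometries as they are; one level serves throughout, B3LYP-D3(BJ)/def2-SVP, and the energies are electronic; a barrier is counted from the reactant at its lowest located minimum. From a conductor-like polarizable continuum model of acetonitrile to the SMD (solvation model based on density) continuum model of acetonitrile this step's barrier goes from 15.3 kcal/mol to 14.7 kcal/mol, and the shift is -0.6 kcal/mol. Looking at all 89 counted steps of this class, the median shift of the barrier is -0.5 kcal/mol; eight of ten lie between -0.7 kcal/mol and -0.3 kcal/mol; this step, itself counted, lies within that span. If a further step of this class is in question, its barrier in the conductor-like model of acetonitrile less 0.5 kcal/mol stands for the one in the SMD model of acetonitrile; the margin on that is 0.2 kcal/mol, the farthest that the span runs from its median; that margin is on the change of model alone. Worked through for this step, 15.3 kcal/mol less 0.5 kcal/mol equals 14.8 kcal/mol; in the SMD model of acetonitrile the calculation finds 14.7 kcal/mol, and that leaves 0.1 kcal/mol, inside the margin; the barrier in the conductor-like model of acetonitrile, left as it is, lies 0.6 kcal/mol from the value computed in the SMD model of acetonitrile. Oxidised sulfur needs a larger basis than def2-SVP. On the same geometries the more reliable ωB97M-V/def2-TZVP puts this step's gas-phase barrier 10.8 kcal/mol higher than B3LYP-D3(BJ)/def2-SVP does.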